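`NC(=O)/[C:4](=[CH:6]\CCC[CH:7]=[CH2:1])[CH:5]=[CH2:2]`

If I keep one saddle point and its minima, what barrier does each level of theory give?

Let us begin with the drawing, before any energy. C4 carries the amide group and is joined to C5 and, by a double bond, to C6. C5 is double-bonded to the methylene end C2. C6 carries a chain of three methylene groups that runs to C7, and C7 is double-bonded to the methylene end C1. Here is the step: `NC(=O)/[C:4](=[CH:6]\CCC[CH:7]=[CH2:1])[CH:5]=[CH2:2]>>NC(=O)[C:4]1=[CH:5][CH2:2][CH2:1][C@@H:7]2CCC[C@H:6]21`

The step drawn here, read from left to right, is an intramolecular Diels-Alder reaction.

Reading the two sides, C6-C7 forms and C2-C1 forms. C4-C5 rises to a double bond, and C6-C4, C5-C2 and C7-C1 each drop to a single bond. The product holds a six-membered ring of C4, C5, C2, C1, C7 and C6, and that ring shares C6-C7 with a five-membered ring made of C6, C7 and the three methylene groups. The ring fusion at the saddle point is trans.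

That saddle point and the minima on both sides were optimised at B3LYP-D3(BJ)/def2-SVP, and each other level here is a single point on those geometries. Two questions are open. How high is the barrier on these structures, and what is the reaction energy? And what does each other level give for those two numbers?

For the energies, the level is B3LYP-D3(BJ)/def2-SVP in the gas phase, the energies are given in electronic energy and a barrier is counted from the reactant at its lowest located minimum, unless something else is named. The step has a barrier of 19.7 kcal/mol at B3LYP-D3(BJ)/def2-SVP in the gas phase, in electronic energy, above the reactant at its lowest located minimum. The reaction itself comes to a reaction energy of -35.8 kcal/mol at B3LYP-D3(BJ)/def2-SVP in the gas phase, in electronic energy, between the reactant and the product, each at its lowest located minimum.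

Begin with the levels that swap only the basis set. The first of them brings a barrier of 19.4 kcal/mol at B3LYP-D3(BJ)/6-31G(d)//B3LYP-D3(BJ)/def2-SVP in the gas phase, in electronic energy, above the reactant at its lowest located minimum. The same single point yields a reaction energy of -36.1 kcal/mol at B3LYP-D3(BJ)/6-31G(d)//B3LYP-D3(BJ)/def2-SVP in the gas phase, in electronic energy, between the reactant and the product, each at its lowest located minimum. Set against B3LYP-D3(BJ)/def2-SVP, B3LYP-D3(BJ)/6-31G(d)//B3LYP-D3(BJ)/def2-SVP moves the barrier, counted from the reactant at its lowest located minimum, by 0.3 kcal/mol: the two values count as about the same; both barriers are in electronic energy in the gas phase.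

Now the second basis set of this family. Next comes a barrier of 21.6 kcal/mol at B3LYP-D3(BJ)/def2-TZVP//B3LYP-D3(BJ)/def2-SVP in the gas phase, in electronic energy, above the reactant at its lowest located minimum. Its partner for the reaction is a reaction energy of -30.6 kcal/mol at B3LYP-D3(BJ)/def2-TZVP//B3LYP-D3(BJ)/def2-SVP in the gas phase, in electronic energy, between the reactant and the product, each at its lowest located minimum. Set against B3LYP-D3(BJ)/def2-SVP, B3LYP-D3(BJ)/def2-TZVP//B3LYP-D3(BJ)/def2-SVP raises the barrier, counted from the reactant at its lowest located minimum, by 1.9 kcal/mol; both barriers are in electronic energy in the gas phase.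

What happens with a different functional on the original basis set? The calculation arrives at a barrier of 17.0 kcal/mol at PBE0-D3(BJ)/def2-SVP//B3LYP-D3(BJ)/def2-SVP in the gas phase, in electronic energy, above the reactant at its lowest located minimum. For the reaction it yields a reaction energy of -46.7 kcal/mol at PBE0-D3(BJ)/def2-SVP//B3LYP-D3(BJ)/def2-SVP in the gas phase, in electronic energy, between the reactant and the product, each at its lowest located minimum. Set against B3LYP-D3(BJ)/def2-SVP, PBE0-D3(BJ)/def2-SVP//B3LYP-D3(BJ)/def2-SVP lowers the barrier, counted from the reactant at its lowest located minimum, by 2.7 kcal/mol; both barriers are in electronic energy in the gas phase.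

One functional remains, in two basis sets. On the original basis set it brings a barrier of 23.0 kcal/mol at ωB97X-D/def2-SVP//B3LYP-D3(BJ)/def2-SVP in the gas phase, in electronic energy, above the reactant at its lowest located minimum. The reaction stands at a reaction energy of -44.2 kcal/mol at ωB97X-D/def2-SVP//B3LYP-D3(BJ)/def2-SVP in the gas phase, in electronic energy, between the reactant and the product, each at its lowest located minimum. Set against B3LYP-D3(BJ)/def2-SVP, ωB97X-D/def2-SVP//B3LYP-D3(BJ)/def2-SVP raises the barrier, counted from the reactant at its lowest located minimum, by 3.3 kcal/mol; both barriers are in electronic energy in the gas phase.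

The last level on our way has a barrier of 24.3 kcal/mol at ωB97X-D/6-311+G(d,p)//B3LYP-D3(BJ)/def2-SVP in the gas phase, in electronic energy, above the reactant at its lowest located minimum. Beside it stands a reaction energy of -40.0 kcal/mol at ωB97X-D/6-311+G(d,p)//B3LYP-D3(BJ)/def2-SVP in the gas phase, in electronic energy, between the reactant and the product, each at its lowest located minimum. Set against B3LYP-D3(BJ)/def2-SVP, ωB97X-D/6-311+G(d,p)//B3LYP-D3(BJ)/def2-SVP raises the barrier, counted from the reactant at its lowest located minimum, by 4.6 kcal/mol; both barriers are in electronic energy in the gas phase.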